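Look at what the drawing offers: `CC(C)[S@@:9]([CH2:8][CH:3]=[CH2:2])=[N:7]C(=O)C#N>>CC(C)[S:9][N:7](C(=O)C#N)[CH2:2][CH:3]=[CH2:8]`. On the left, S9 carries an isopropyl group, is joined to N7 and holds the allyl chain through C8. N7 bears a carbonyl group with a cyano group on it. C3 stands next to C8, and C2 is the terminal carbon of the double bond. Compare the two sides: C2-N7 forms and C8-S9 breaks. C3-C8 rises to a double bond, and C2-C3 and N7-S9 each drop to a single bond.

As drawn, from left to right, this step is a [2,3] rearrangement of an allyl sulfilimine to an N-allyl sulfenamide.

How high is the saddle point between these two structures? And what has to be known before any answer means something: which kind of energy, counted from where, at which level? Those terms come before the number: unless the sentence names something else, read every energy as electronic energy at ωB97M-V/def2-TZVP on geometries from B3LYP-D3(BJ)/def2-SVP in the gas phase and every barrier as measured from the reactant at its lowest located minimum. On those terms the step has a barrier of 24.9 kcal/mol above the reactant at its lowest located minimum, in electronic energy at ωB97M-V/def2-TZVP//B3LYP-D3(BJ)/def2-SVP in the gas phase.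

Is that bare electronic figure the one to quote? Start with the vibrations at their lowest level: the step then has a barrier of 24.0 kcal/mol above the reactant at its lowest located minimum, in electronic energy with zero-point energy at ωB97M-V/def2-TZVP//B3LYP-D3(BJ)/def2-SVP in the gas phase. What about enthalpy? The calculation brings a barrier of 23.7 kcal/mol above the reactant at its lowest located minimum, in enthalpy at ωB97M-V/def2-TZVP//B3LYP-D3(BJ)/def2-SVP in the gas phase. Free energy is the next question, and the harmonic treatment yields a barrier of 24.6 kcal/mol above the reactant at its lowest located minimum, in free energy (harmonic, 1 atm) at ωB97M-V/def2-TZVP//B3LYP-D3(BJ)/def2-SVP in the gas phase. Does the handling of the low modes matter? Treating them separately yields a barrier of 24.4 kcal/mol above the reactant at its lowest located minimum, in free energy (low modes after Grimme, 1 atm) at ωB97M-V/def2-TZVP//B3LYP-D3(BJ)/def2-SVP in the gas phase.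

One choice remains open for a free energy. A standard state is the reference that each species' free energy is quoted for, a pressure for a gas and a molar concentration for a dissolved species. Under the molar reference, the harmonic treatment has a barrier of 24.6 kcal/mol above the reactant at its lowest located minimum, in free energy (harmonic, 1 M) at ωB97M-V/def2-TZVP//B3LYP-D3(BJ)/def2-SVP in the gas phase. The low-mode treatment has a barrier of 24.4 kcal/mol above the reactant at its lowest located minimum, in free energy (low modes after Grimme, 1 M) at ωB97M-V/def2-TZVP//B3LYP-D3(BJ)/def2-SVP in the gas phase.

And if the geometries stay fixed, what does each level say? One set of structures, the saddle point and the minima on both sides as optimised at B3LYP-D3(BJ)/def2-SVP, gives a barrier in electronic energy above the reactant at its lowest located minimum in the gas phase of 14.7 kcal/mol at B3LYP-D3(BJ)/def2-SVP, 16.9 kcal/mol at B3LYP/6-31G(d), 21.2 kcal/mol at M06-2X/6-311+G(d,p), 18.0 kcal/mol at PBE0-D3(BJ)/def2-SVP and 24.9 kcal/mol at ωB97M-V/def2-TZVP.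

How far does each level stand from the level of the geometries? To begin, set against B3LYP-D3(BJ)/def2-SVP, B3LYP/6-31G(d)//B3LYP-D3(BJ)/def2-SVP raises the barrier, counted from the reactant at its lowest located minimum, by 2.2 kcal/mol; both barriers are in electronic energy in the gas phase. Next, set against B3LYP-D3(BJ)/def2-SVP, PBE0-D3(BJ)/def2-SVP//B3LYP-D3(BJ)/def2-SVP raises the barrier, counted from the reactant at its lowest located minimum, by 3.3 kcal/mol; both barriers are in electronic energy in the gas phase. Then set against B3LYP-D3(BJ)/def2-SVP, M06-2X/6-311+G(d,p)//B3LYP-D3(BJ)/def2-SVP raises the barrier, counted from the reactant at its lowest located minimum, by 6.5 kcal/mol; both barriers are in electronic energy in the gas phase.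

Where does the step lead, with `C=CCN(SC(C)C)C(=O)C#N` at the far end? The path ends with a reaction energy of -24.3 kcal/mol between the minima at the two ends of the path, in electronic energy at B3LYP-D3(BJ)/def2-SVP in the gas phase. The step shows a reaction energy of -17.7 kcal/mol between the minima at the two ends of the path, in electronic energy at ωB97M-V/def2-TZVP//B3LYP-D3(BJ)/def2-SVP in the gas phase.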